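`C[C:1](Cl)=[CH2:3].Fc1cc(F)cc([C:6](=[O:5])[O:7][OH:2])c1>>C[C@:1]1(Cl)[CH2:3][O:2]1.Fc1cc(F)cc([C:6]([OH:5])=[O:7])c1`

`C[C:1](F)=[CH2:3].Fc1cc(F)cc([C:6](=[O:5])[O:7][OH:2])c1>>C[C@:1]1(F)[CH2:3][O:2]1.Fc1cc(F)cc([C:6]([OH:5])=[O:7])c1`

Taken from left to right as drawn, the one reaction is an epoxidation of an alkene by a peracid (the Prilezhaev reaction) and so is the other.

The chloro member and the fluoro member differ in one group: the halogen on C1, which is chlorine in the chloro member and fluorine in the fluoro member. The left-hand side of each reaction holds two molecules. One is an alkene in which C1, bearing the halogen and a methyl group, is double-bonded to the methylene carbon C3. The other is a peracid with two fluorine atoms on its benzene ring; its carbon C6 carries O5 by a double bond and O7 by a single bond, O7 is bonded to O2, and O2 to H2. The right-hand side also holds two molecules: an epoxide, whose three-membered ring consists of C1, C3 and O2, and a carboxylic acid, in which C6 carries O5 with the former H2 on it and O7. Three bonds are new on the right-hand side: C3-O2, C1-O2 and H2-O5. Two bonds are gone: O2-H2 and O2-O7. C3-C1 drops to a single bond, C6-O5 drops to a single bond, and O7-C6 rises to a double bond. The halogen sits directly on C1, an atom whose bonds change: on the left-hand side on a carbon of the double bond, on the right-hand side on a carbon of the epoxide ring.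

For both members the reaction energy is taken between the separate, relaxed molecules of the two sides, right-hand side less left-hand side; the same structures, those optimised in the gas phase, are used in both media; the level B3LYP-D3(BJ)/def2-SVP and electronic energy are common to the four reaction energies; reaction energies are ranked with their signs, the more negative being the lower, and not ranked at 1.0 kcal/mol or less apart.

Taken in the gas phase, the reaction energy is -49.8 kcal/mol in the chloro member's case and -52.9 kcal/mol in the fluoro member's; the difference comes to 3.1 kcal/mol, and the lower value belongs to the fluoro member.

In a conductor-like polarizable continuum model of toluene the reaction energy of the chloro member is -51.5 kcal/mol and that of the fluoro member -54.5 kcal/mol: the fluoro member is lower in reaction energy by 3.0 kcal/mol.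

On paper, the fluoro member's reaction forwards and the chloro member's backwards add up to an exchange, whose energy is the fluoro member's reaction energy less the chloro member's.

On going from the gas phase to the conductor-like model of toluene the reaction energy of the chloro member shifts by -1.7 kcal/mol, the one of the fluoro member by -1.6 kcal/mol; with its sign, the difference is -3.1 kcal/mol before and -3.0 kcal/mol after the change, 0.1 kcal/mol apart.

In this class, where 570 pairs of 412 reactions are counted, a reaction energy shifts by 1.5 kcal/mol in the median, a difference by 0.2 kcal/mol (sizes only); eight in ten differences change by 0.5 kcal/mol at most; 314 pairs can be ranked in the gas phase, and in the conductor-like model of toluene the ranking is unchanged in 302, reversed in none and lost, as too close, in 12; this pair is part of that count.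

For a pair of the class that was not counted, no correction is applied: the difference in the gas phase is taken over in the conductor-like model of toluene, and eight times out of ten that misses by 0.5 kcal/mol or less; the ranking is kept in 302 of 314 ranked pairs; single reaction energies are shifted at least twice as much, 1.5 kcal/mol against 0.2 kcal/mol in the median; whether the continuum model is right in itself, these counts do not say.

The rule, applied to this pair, misses by 0.1 kcal/mol, within the 0.5 kcal/mol allowed; the ranking is the same both times: the fluoro member lies lower in the gas phase and in the conductor-like model of toluene.

How often such an estimate holds was counted on some computed cases of the class; for further cases it may hold less often.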